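What does the transition state of `CC[C@:2](CC(=O)C(F)(F)F)([CH2:3]C)[Se@:5](C)=[O:6]>>CC/[C:2](CC(=O)C(F)(F)F)=[CH:3]/C.C[Se:5][OH:6]` look like, and how high is its barrier?

On first sight the forecaster pictured O6 reaching over to H3 on C3 in one concerted motion through a ring of five atoms. Let me read the drawing with you before we go on. C2 carries an ethyl group, a methylene that leads to the trifluoromethyl ketone, the carbon C3 and the selenium Se5. C3 is a methylene with a methyl group on it, and H3 is one of its hydrogens. Se5 carries a methyl group and O6. H3-O6 forms, H3-C3 breaks and C2-Se5 breaks. C3-C2 rises to a double bond and Se5-O6 drops to a single bond. The two products are the alkene `C/C=C(/CC)CC(=O)C(F)(F)F` and `C[Se]O`. The step drawn here, read from left to right, is a selenoxide syn elimination.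

What would that mean for the barrier? The forecaster reasoned that a carbon-selenium bond at a tertiary centre should be weak. It reasoned that the selenoxide oxygen would be strongly basic and that the hydrogen transfer should be comfortable. The forecaster thought that the polarisable selenium would make few demands on the breaking bond. The forecaster judged that the chain with the trifluoromethyl ketone would act as a mild electron-withdrawing group and that it would stay out of the cyclic array. The forecaster concluded that these substituents would help the step along and that the barrier would be eased.

And the geometry? The forecaster expected H3 to sit roughly midway between C3 and O6. The forecaster judged that the structure would be neither clearly reactant-like nor product-like, so it should be central.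

Now we turn to the calculation. The path has a single stage. Its saddle point has a single imaginary frequency of 978i cm-1. Look at what moves in that mode. Of the stretching of the three forming and breaking bonds in the imaginary mode, H3-O6 makes up 53%. Of the stretching of the three forming and breaking bonds in the imaginary mode, C2-Se5 makes up 0%.

Now the distances, beginning with the carbon side of the hydrogen. The optimised structure has an H3-C3 distance of 1.10 Å at the reactant end of the path and an H3-C3 distance of 1.31 Å at the transition state. The forecast of 1.35 Å for H3-C3 was 0.04 Å too long, which counts as a hit. Moving to the oxygen side, you find an H3-O6 distance of 0.97 Å at the product end of the path and an H3-O6 distance of 1.30 Å at the transition state. The forecast of 1.25 Å for H3-O6 was 0.05 Å too short, which counts as a hit. Then there is the carbon-selenium bond, with a C2-Se5 distance of 2.08 Å at the reactant end of the path and a C2-Se5 distance of 2.54 Å at the transition state.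

Distances are one way of looking at this, and you can also count the bonding. By bond order is meant the Wiberg bond order in the IAO basis, by charge the IAO charge, at B3LYP-D3(BJ)/def2-SVP. You find H3-C3 with a bond order of 0.50 at the transition state, H3-O6 with a bond order of 0.39 and C2-Se5 with a bond order of 0.41. Beside them stand C3-C2 with a bond order of 1.29 and Se5-O6 with a bond order of 1.08. The charges are worth a glance as well. The selenium shows 1.06 e on Se5 at the reactant end of the path and 0.70 e on Se5 at the transition state. The hydrogen shows 0.15 e on H3 at the reactant end of the path and 0.23 e on H3 at the transition state.

How far has each bond come? H3-C3 stands at 47% of its change in bond order, and H3-O6 stands at 45% of its change in bond order. C2-Se5 stands at 47% of its change in bond order. At the transition state, H3-C3 and H3-O6 are about equally far along, and along the path H3-C3 and H3-O6 change together. On average the three forming and breaking bonds stand at 47% of their change in bond order at the transition state, with a synchronicity of 0.98 at the transition state. The blind forecast that the transition state would be central holds: this is a central transition state.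

That leaves the energies you asked about. Here the level is ωB97M-V/def2-TZVP//B3LYP-D3(BJ)/def2-SVP in the gas phase, energies are told in electronic energy and a barrier is measured from the reactant at its lowest located minimum, save where something else is named. For the step as a whole the calculation gives a reaction energy of -0.8 kcal/mol in electronic energy between the separate, relaxed molecules of the two sides at ωB97M-V/def2-TZVP//B3LYP-D3(BJ)/def2-SVP in the gas phase. The surroundings come next. At B3LYP-D3(BJ)/def2-SVP, in electronic energy, the SMD (solvation model based on density) continuum model of toluene in place of the gas phase raises the barrier, counted from the reactant at its lowest located minimum, by 1.2 kcal/mol. At B3LYP-D3(BJ)/def2-SVP, in electronic energy, the SMD (solvation model based on density) continuum model of acetonitrile in place of the gas phase raises the barrier, counted from the reactant at its lowest located minimum, by 2.7 kcal/mol. Now the barrier itself. Level after level on the same structures (the saddle point and the minima on both sides, from B3LYP-D3(BJ)/def2-SVP), the barrier in electronic energy above the reactant at its lowest located minimum in the gas phase reads 15.9 kcal/mol at B3LYP-D3(BJ)/def2-SVP, 22.3 kcal/mol at M06-2X/def2-TZVP, 20.4 kcal/mol at ωB97X-D/def2-SVP, 21.9 kcal/mol at ωB97X-D/def2-TZVP and 23.3 kcal/mol at ωB97M-V/def2-TZVP. The blind forecast of 19.0 kcal/mol for the barrier in electronic energy above the reactant at its lowest located minimum at ωB97M-V/def2-TZVP//B3LYP-D3(BJ)/def2-SVP in the gas phase was 4.3 kcal/mol too low.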